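I start with what is drawn in `O=[N+]([O-])/[CH:9]=[CH:3]/[CH2:1][O:2][CH:5]=[CH2:8]`. A nitro group sits on C9. C9 is double-bonded to C3, and C3 carries the methylene C1. C1 is bonded to the oxygen O2. O2 carries a vinyl group, C5 double-bonded to the terminal methylene C8. That gives me a chain of six atoms running C8, C5, O2, C1, C3, C9.

Now the product, `O=[N+]([O-])[C@@H:9]([CH2:8][CH:5]=[O:2])[CH:3]=[CH2:1]`. C8-C9 is the new bond. O2-C1 is lost. C5-O2 rises to a double bond, so an aldehyde appears. C1-C3 rises to a double bond, so a vinyl group appears on C9. C8-C5 drops to a single bond. C3-C9 drops to a single bond. The nitro group stays on C9, which now bears four different neighbours. In the calculation the reacting atoms form a ring of six atoms at the transition state, a chair.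

How high is this saddle point? And which number do I mean when I say that? I fix the convention: the level is ωB97M-V/def2-TZVP//B3LYP-D3(BJ)/def2-SVP in the gas phase and the energies are given in electronic energy, unless something else is named; a barrier is counted from the reactant at its lowest located minimum.

On that footing the calculation finds a barrier in electronic energy above the reactant at its lowest located minimum at ωB97M-V/def2-TZVP//B3LYP-D3(BJ)/def2-SVP in the gas phase that comes to 35.5 kcal/mol. That is my reference. I change one thing at a time.

The kind of energy comes next. With the vibrational ground level included, going from electronic energy to electronic energy with zero-point energy at B3LYP-D3(BJ)/def2-SVP in the gas phase lowers the barrier, counted from the reactant at its lowest located minimum, by 1.2 kcal/mol. I note the resulting value as a barrier in electronic energy with zero-point energy above the reactant at its lowest located minimum at ωB97M-V/def2-TZVP//B3LYP-D3(BJ)/def2-SVP in the gas phase that comes to 34.3 kcal/mol. Then the thermal terms: going from electronic energy to enthalpy at B3LYP-D3(BJ)/def2-SVP in the gas phase lowers the barrier, counted from the reactant at its lowest located minimum, by 1.7 kcal/mol. The saddle point then stands at a barrier in enthalpy above the reactant at its lowest located minimum at ωB97M-V/def2-TZVP//B3LYP-D3(BJ)/def2-SVP in the gas phase that comes to 33.8 kcal/mol. What does the step to free energy do? Here going from electronic energy to free energy (harmonic, 1 atm) at B3LYP-D3(BJ)/def2-SVP in the gas phase moves the barrier, counted from the reactant at its lowest located minimum, by 0.1 kcal/mol, which counts as about the same. The computed figure is a barrier in free energy (harmonic, 1 atm) above the reactant at its lowest located minimum at ωB97M-V/def2-TZVP//B3LYP-D3(BJ)/def2-SVP in the gas phase that comes to 35.4 kcal/mol.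

The soft vibrations need a word. In the treatment after Grimme each vibration's entropy lies between that of a harmonic oscillator and that of a free rotor, closer to the rotor the softer the vibration is, while zero-point energy and enthalpy stay harmonic. With it I get a barrier in free energy (low modes after Grimme, 1 atm) above the reactant at its lowest located minimum at ωB97M-V/def2-TZVP//B3LYP-D3(BJ)/def2-SVP in the gas phase that comes to 35.1 kcal/mol.

Now the starting point of the count. The path from the saddle point back to the reactant side ends in a minimum of its own. Counted from there, I have a barrier in electronic energy above the minimum at the reactant end of the path at ωB97M-V/def2-TZVP//B3LYP-D3(BJ)/def2-SVP in the gas phase that comes to 31.9 kcal/mol.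

One item is left, the standard state. With the reactant at its lowest located minimum as zero again, I write down a barrier in free energy (low modes after Grimme, 1 M) above the reactant at its lowest located minimum at ωB97M-V/def2-TZVP//B3LYP-D3(BJ)/def2-SVP in the gas phase that comes to 35.1 kcal/mol.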